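The forecaster could see the structures, the bonds that change, the level and the medium. It could see no number of the calculation. I start from the same place, with the drawing: `[NH2+]=[C-:2][NH2:8].C=[CH:4][CH2:5][CH:7]=[O:1]>>[H]/[N:8]=[C:2](\N)[CH2:5][CH:7]([OH:1])[CH:4]=C`. Partner A is `[NH2:8][C-:2]=[NH2+]`, which bears C2, H8 and N8, and partner B is `C=[CH:4][CH2:5][CH:7]=[O:1]`, which bears O1, C4, C5 and C7.

I read the atoms one by one. In partner B, C5 is bonded to C4 of the vinyl group and to C7 of the aldehyde. In partner A, C2 carries two nitrogens, and N8 carries H8. Three bonds form: C5-C2, C7-C4 and O1-H8. Two bonds break: C5-C4 and N8-H8. C7-O1 drops to a single bond. C2-N8 rises to a double bond, the bond from C2 to the other nitrogen drops to a single bond, and the formal charges vanish. So the vinyl group moves from C5 to C7, and H8 moves from N8 to O1. C5 becomes a methylene between C2 and C7. C7 ends up carrying the hydroxyl and the vinyl group. That is the whole change on paper. I write it down and move on.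

Now the forecaster's reasoning. The forecaster reasoned that the amino groups should help by making C2 a good nucleophile. It judged that a strong carbon-carbon single bond would have to break. It also thought that H8 would have to reach an oxygen whose basicity would develop only as the vinyl group arrived. The forecaster argued that lining up all these atoms would cost energy, and that a carbon-to-carbon migration with poor orbital overlap would cost more. The forecaster concluded that those costs should outweigh the help. It guessed a figure for the barrier from that. It expected C4 to roughly bridge C5 and C7, and it guessed a length for C5-C4 to go with that picture. It guessed a length for O1-H8 too. The forecaster reasoned that breaking and forming should both be substantially advanced, and that the transition state should therefore be central.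

That is the forecast. Now the calculation, one item at a time. What shape does the path have? The path runs in one stage, and the saddle point carries a single imaginary frequency of 666i cm-1.

Next I need the energy convention. Barriers are counted from the complex of the two partners; unless something else is named they are given in electronic energy, in the gas phase, at ωB97M-V/def2-TZVP//B3LYP-D3(BJ)/def2-SVP. How high is the climb? The calculation puts it at a 58.7 kcal/mol barrier in electronic energy above the complex of the two partners at ωB97M-V/def2-TZVP//B3LYP-D3(BJ)/def2-SVP in the gas phase. The blind forecast of 42.0 kcal/mol for the barrier in electronic energy above the complex of the two partners at ωB97M-V/def2-TZVP//B3LYP-D3(BJ)/def2-SVP in the gas phase lies 16.7 kcal/mol under the calculated value. I note the far end of the path as well: the step comes with a reaction energy of -36.3 kcal/mol in electronic energy between the minima at the two ends of the path at ωB97M-V/def2-TZVP//B3LYP-D3(BJ)/def2-SVP in the gas phase.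

Now the geometry, starting with the carbon bond that breaks. Side by side stand a C5-C4 distance of 1.51 Å at the reactant end of the path and a C5-C4 distance of 2.00 Å at the transition state. The forecast of 2.10 Å for C5-C4 is 0.10 Å longer than the calculated value and counts as a hit.

Then the new bond to oxygen. The path has an O1-H8 distance of 0.98 Å at the product end of the path and an O1-H8 distance of 1.77 Å at the transition state. The forecast of 1.30 Å for O1-H8 is 0.47 Å shorter than the calculated value.

What of the bond that gives up the hydrogen? Here I find an N8-H8 distance of 1.02 Å at the reactant end of the path and an N8-H8 distance of 1.04 Å at the transition state. The two new carbon bonds come next. C5-C2 at the transition state, 2.26 Å, is longer than C7-C4, 1.89 Å.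

Lengths alone leave one question open, so I turn to bond orders and charges. Charges are IAO charges and bond orders are Wiberg bond orders in the IAO basis, at B3LYP-D3(BJ)/def2-SVP. I take the saddle point bond by bond. C5-C4 has made 62% of its change in bond order at the transition state. C7-C4 has made 43% of its change in bond order, and C5-C2 has made 34% of its change in bond order. The hydrogen comes next: O1-H8 has made 8% of its change in bond order, and N8-H8 has made 9% of its change in bond order. Along the path O1-H8 and N8-H8 change together.

What moves in the imaginary mode? C5-C2 makes up 38% of the stretching of the several forming and breaking bonds in the imaginary mode, and C5-C4 makes up 34% of the stretching of the several forming and breaking bonds in the imaginary mode.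

And the charge? Partner A has given up 0.21 e of charge at the transition state, and partner B has taken up 0.21 e of charge at the transition state. The orbitals stand beside that: the gap from the HOMO of partner B to the LUMO of partner A at B3LYP-D3(BJ)/def2-SVP, 8.2 eV, is larger than the gap from the HOMO of partner A to the LUMO of partner B at B3LYP-D3(BJ)/def2-SVP, 4.3 eV.

One overall figure remains. On average the several forming and breaking bonds stand at 31% of their change in bond order at the transition state. The blind forecast that the transition state would be central does not hold: this is an early transition state.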